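Bonds to make in `CC(=O)[C:2]#[N+:5][N-:6]C.CO[C:3]#[CH:7]>>CO[c:3]1[c:2](C(C)=O)[n:5][n:6](C)[cH:7]1`: C2-C3 and N6-C7. Bonds that stay in place with their order going down: C2-N5 and C3-C7. No bond breaks outright, so the two partners join up into one molecule.

For my own reference, one partner is `CC(=O)[C:2]#[N+:5][N-:6]C`, the other is `CO[C:3]#[CH:7]`, and what comes out is `CO[c:3]1[c:2](C(C)=O)[n:5][n:6](C)[cH:7]1`. As drawn, from left to right, this step is a 1,3-dipolar cycloaddition of a nitrile imine to an alkyne.

Now atom by atom. In the nitrile imine, C2 is triply bonded to N5, N5 carries the formal plus charge, and N5 is bonded to N6, which carries the formal minus charge. So the reacting ends of this partner are C2 and N6, with N5 between them. C2 bears an acetyl group, whose carbonyl carbon is the direct neighbour of C2. N6 bears a methyl group. N5 bears no group of its own.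

In the alkyne, C3 and C7 are the triply bonded pair. C3 bears a methoxy group, attached through its oxygen. C7 bears a hydrogen, so C7 is the terminal carbon of the alkyne.

The pairing as drawn: C2 joins C3, and N6 joins C7. The carbon with the acetyl group meets the carbon with the methoxy group, and the nitrogen with the methyl group meets the carbon with the hydrogen.

Going round the product from C3: C2, N5, N6, C7, then back to C3. The product is a five-membered ring with two neighbouring nitrogens, a pyrazole. Every group stays where it was: the acetyl group on C2, the methoxy group on C3, the methyl group on N6, the hydrogen on C7. In the ring, the acetyl and methoxy groups stand on neighbouring carbons. The formal charges of the nitrile imine are gone in the drawn product, which carries none. C2-N5 is a triple bond in the drawing of the nitrile imine and a ring bond in the product. C3-C7 is a triple bond in the alkyne and a ring bond in the product.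

How far a bond has come means the share that it has made of its change in Wiberg bond order between the path's two ends; energies are electronic, at B3LYP-D3(BJ)/def2-SVP, in the gas phase, counted from the complex of the two partners. 11.4 kcal/mol is the barrier, -107.9 kcal/mol the reaction energy. The saddle point in numbers: C2-C3 2.29 Å (bond order 0.22) and N6-C7 2.47 Å (bond order 0.18). At the saddle point the two forming bonds have come 16% of their way on the mean; its class, 149 steps computed alike, has a median of 15%, with eight of ten from 13% to 17%: this step lies at the upper edge of that span, within a point of its end. Halved at the median of their reaction energies, -107.9 kcal/mol, these steps show a median of 14% at the saddle points of the more downhill half and of 16% in the other half: 2 points apart, the more downhill half the less far along, but step by step the tie is weak (a correlation of +0.44 between reaction energy and progress; under +0.50): in this class the two halves do not part clearly; this step is of the more downhill half. Taken class by class, 87 classes computed alike: the classes' saddle points lie at a median of 27% in the third with the most downhill median reaction energies (-107.9 kcal/mol to -31.5 kcal/mol), 39% in the middle third, 51% in the third at the uphill end (-9.5 kcal/mol to +39.7 kcal/mol); this step's class, at -107.9 kcal/mol, belongs to the first third; for related steps textbooks know this direction, the more downhill the earlier the saddle point, as the Hammond postulate. In this step's class the bonds have come within 2 points of the class's median in eight of ten or more of the steps: so much to allow for on a next step of the class.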